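Put the two molecules on the board and read them before you calculate anything. On one side stands the azide `COC[N:6]=[N+:7]=[N-:4]`. A methoxymethyl group sits on N6, N7 is the central nitrogen, and N4 is the terminal nitrogen with no substituent on it. On the other side stands the cyclopentene `O=[N+]([O-])[C:2]1=[CH:5]CCC1`. Its ring has five carbons, and the double bond runs between C2 and C5. C2 carries the nitro group. C5 carries a hydrogen. So each partner offers two different ends: a substituted nitrogen and a terminal one on the azide, a nitro-bearing carbon and a hydrogen-bearing carbon on the ring.

How many ways can those ends meet? Two. Each joins the three nitrogens and the two alkene carbons into a new five-membered ring, fused to the cyclopentane. In one path, `COC[N:6]=[N+:7]=[N-:4].O=[N+]([O-])[C:2]1=[CH:5]CCC1>>COC[N:6]1[N:7]=[N:4][C@@:2]2([N+](=O)[O-])CCC[C@@H:5]12`, N6-C5 forms and N4-C2 forms. This puts the nitro-bearing carbon at the terminal nitrogen, in the product `COCN1N=N[C@@]2([N+](=O)[O-])CCC[C@@H]12`. In the rival path, `COC[N:6]=[N+:7]=[N-:4].O=[N+]([O-])[C:2]1=[CH:5]CCC1>>COC[N:6]1[N:7]=[N:4][C@@H:5]2CCC[C@:2]12[N+](=O)[O-]`, N6-C2 forms and N4-C5 forms. This puts the nitro-bearing carbon at the substituted nitrogen, in the product `COC[N:6]1[N:7]=[N:4][C@@H:5]2CCC[C@@:2]21[N+](=O)[O-]`. In both paths C2-C5 drops to a single bond and N6-N7 drops to a single bond. The atoms are the same on both sides of the fork, and the pairing is what differs.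

Which pairing should have the lower barrier, judging by the structures alone? Let us follow a forecaster who had nothing else. The forecaster reasoned that the nitro group would make the alkene strongly electron-poor. The forecaster reasoned that C5 would be the electrophilic site because attack there would push electron density onto C2. The forecaster thought that the nitro group could take up that density as a delocalized anion. The forecaster mistook N4 for the nucleophilic end, which in an azide is the substituted nitrogen, here N6, and thought that N4 would seek out C5. On that mistaken premise, the forecaster judged that bonding N4 to C5 and N6 to C2 would suit the polarity of the partners. On the same premise, the forecaster argued that the other pairing would put negative charge on C5 with no group to hold it. The forecaster expected that the path with the nitro-bearing carbon at substituted nitrogen would have the lower barrier. It also guessed a size for the gap between the two barriers.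

The setting, unless another is named: electronic energy, ωB97M-V/def2-TZVP//B3LYP-D3(BJ)/def2-SVP, the gas phase; a barrier is measured from the separated molecules. On the direction of the gap, the blind forecast that the nitro-bearing carbon at substituted nitrogen path would have the lower barrier does not hold: the barrier in electronic energy above the separated molecules at ωB97M-V/def2-TZVP//B3LYP-D3(BJ)/def2-SVP in the gas phase on the nitro-bearing carbon at substituted nitrogen path, 16.4 kcal/mol, is higher than that on the nitro-bearing carbon at terminal nitrogen path, 13.7 kcal/mol. The blind forecast of 4.0 kcal/mol for the gap by which the nitro-bearing carbon at substituted nitrogen path would lie below the other, both barriers taken in electronic energy above the separated molecules at ωB97M-V/def2-TZVP//B3LYP-D3(BJ)/def2-SVP in the gas phase, came out 6.7 kcal/mol too large.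

Where does that leave the two paths? The barrier in electronic energy above the separated molecules at ωB97M-V/def2-TZVP//B3LYP-D3(BJ)/def2-SVP in the gas phase of the nitro-bearing carbon at terminal nitrogen path lies 2.7 kcal/mol below that of the nitro-bearing carbon at substituted nitrogen path. In the calculation, the nitro-bearing carbon at terminal nitrogen path is favoured over the nitro-bearing carbon at substituted nitrogen path, of the paths computed.

Now walk each path up to its saddle point. In both paths the reacting atoms form a ring of five atoms at the transition state. The bond orders are of Wiberg's kind, in the IAO basis, at B3LYP-D3(BJ)/def2-SVP. How far have the two new bonds come on each path? N6-C5 has made 38% of its change in bond order at the transition state of the nitro-bearing carbon at terminal nitrogen path, and N4-C2 has made 28% of its change in bond order. Cross now to the other side of the fork, where N6-C2 has made 30% of its change in bond order at the transition state of the nitro-bearing carbon at substituted nitrogen path, and N4-C5 has made 42% of its change in bond order. Set the two saddle points side by side, and you find that the two paths are about the same in the mean share of their change in bond order that the two forming bonds have made and the synchronicity, all at the transition state. And where do they stand along the way from reactants to product? The transition state is early in both paths. What differs is the pairing: N6 meets C5 on one path and C2 on the other, while N4 takes the remaining carbon.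

Now look at the far end of each path, the two fused products. The reaction energy in electronic energy between the separate, relaxed molecules of the two sides at ωB97M-V/def2-TZVP//B3LYP-D3(BJ)/def2-SVP in the gas phase on the nitro-bearing carbon at terminal nitrogen path, -36.1 kcal/mol, is higher than that on the nitro-bearing carbon at substituted nitrogen path, -37.4 kcal/mol.

Finally, what do the optimised structures give at the level that produced them? The barrier in electronic energy above the separated molecules at B3LYP-D3(BJ)/def2-SVP in the gas phase on the nitro-bearing carbon at terminal nitrogen path, 7.2 kcal/mol, is lower than that on the nitro-bearing carbon at substituted nitrogen path, 8.6 kcal/mol.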